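`CCC[C:7]1=[CH:5][S:2][C:4](C)(C)[CH:1]=[CH:8]1`

Two methyl groups sit on the saturated ring carbon C4, and a propyl group sits on C7, in the reaction `CCC[C:7]1=[CH:5][S:2][C:4](C)(C)[CH:1]=[CH:8]1>>CCC/[C:7]([CH:5]=[S:2])=[CH:8]/[CH:1]=[C:4](C)C`. The step drawn here, read from left to right, is a six-electron ring opening of a 2H-thiopyran, in which the bond from sulfur to the saturated ring carbon breaks, to an open-chain thiocarbonyl compound with a cis middle double bond. The reactant ring has six members: S2, C5, C7, C8, C1 and C4. Sulfur is its one heteroatom, joined by single bonds to C4 and C5. C5 bears a hydrogen and shares a ring double bond with C7. C1 and C8 each bear a hydrogen and share the second ring double bond; C1 is the neighbour of C4, and C8 is the neighbour of C7. S2-C4 breaks and the ring is lost. S2-C5, C4-C1 and C8-C7 each rise to a double bond, while C1-C8 and C7-C5 each drop to a single bond. In the open chain, S2 is a terminal atom bound to C5 alone. C4 now bears its two methyl groups on a double bond to C1, and C7 carries the propyl group and C5 on its double bond to C8. Counted from the reactant at its lowest located minimum: electronic energies, gas phase, geometries from B3LYP-D3(BJ)/def2-SVP throughout. At B3LYP-D3(BJ)/def2-SVP this step's barrier is 25.0 kcal/mol, at B3LYP-D3(BJ)/def2-TZVP 25.1 kcal/mol: a move by +0.1 kcal/mol. Among the 290 steps of its class computed alike the median move is +0.3 kcal/mol; between +0.1 kcal/mol and +0.7 kcal/mol lie eight of ten: this step lies at the lower edge of that span. Little comes from the class's median move, +0.3 kcal/mol, so look to the allowance; the barrier at B3LYP-D3(BJ)/def2-TZVP of a next step computed alike is estimated by its barrier at B3LYP-D3(BJ)/def2-SVP with the class's median added, give or take 0.4 kcal/mol: eight of ten or more of the counted steps lay inside. Before anything is added, this step's two barriers stand 0.1 kcal/mol apart; the sum comes to 25.3 kcal/mol with the median, 0.2 kcal/mol away: within the allowance; here the barrier at B3LYP-D3(BJ)/def2-SVP taken as it is lies nearer than the sum. The 290 steps counted include this step. B3LYP-D3(BJ)/def2-TZVP puts this step's barrier too low: on the same geometries ωB97M-V/def2-TZVP gives 33.2 kcal/mol.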